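`O=[C:5]=[CH2:4].CS[CH:6]=[C:2]=O`

C4-C2 and C5-C6 are the bonds to be made, and C4-C5 and C6-C2 are the double bonds that have to end as single bonds, in `O=[C:5]=[CH2:4].CS[CH:6]=[C:2]=O>>CS[C@H:6]1[C:5](=O)[CH2:4][C:2]1=O`. As drawn, from left to right, this step is a [2+2] cycloaddition of two ketenes to a cyclobutane-1,3-dione.

What are the two molecules? One is the plain ketene `O=[C:5]=[CH2:4]`: C4 is a methylene end bearing two hydrogens, doubly bonded to C5, and C5 is the central carbon, doubly bonded to an oxygen on its other side. The second molecule, `CS[CH:6]=[C:2]=O`, is a ketene too. Its end carbon, C6, bears one hydrogen and a methylthio group attached through sulfur, and its central carbon, C2, is doubly bonded to C6 and to an oxygen.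

Which atom joins which? C4, the methylene end of the plain ketene, bonds to C2, the central carbon of its partner. C5, the central carbon of the plain ketene, bonds to C6, the end carbon with the sulfur on it. Each ketene thus brings one end carbon and one central carbon to the new bonds.

What becomes of the double bonds? C4-C5 drops to a single bond, and C6-C2 drops to a single bond. The two carbon-oxygen double bonds stand as drawn on both sides of the arrow, and no bond breaks outright.

What is new in the product? `CS[C@H:6]1[C:5](=O)[CH2:4][C:2]1=O` holds a four-membered ring of four carbons. C2 and C5 are now its two carbonyl carbons, C4 is a ring methylene, and C6 is a ring carbon bearing the hydrogen and the methylthio group.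

Electronic energies in the gas phase, barriers from the separated molecules; both levels on geometries from B3LYP-D3(BJ)/def2-SVP. Between B3LYP-D3(BJ)/def2-SVP and ωB97M-V/def2-TZVP this step's barrier moves by +5.8 kcal/mol: from 13.1 kcal/mol to 18.9 kcal/mol. In its class, 99 steps computed alike, the same change comes to +4.6 kcal/mol in the median and to between +3.6 kcal/mol and +5.9 kcal/mol in eight of ten: this step lies inside that span. In eight of ten or more of these steps the class's median, added to the barrier at B3LYP-D3(BJ)/def2-SVP, gave the barrier at ωB97M-V/def2-TZVP to within 1.3 kcal/mol: on a next step of the class computed alike allow for that much. For this step too the sum came within the allowance: 17.7 kcal/mol, 1.2 kcal/mol from its barrier at ωB97M-V/def2-TZVP; taken as it is, the barrier at B3LYP-D3(BJ)/def2-SVP misses that at ωB97M-V/def2-TZVP by 5.8 kcal/mol; this step is itself among the 99 steps counted.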